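I begin with the bonds, reading them off `c1cc([C@@H:1]2[N:4]=[CH:3][CH2:6]2)co1>>c1cc(/[CH:1]=[N:4]\[CH:3]=[CH2:6])co1`. C6-C1 breaks. C6-C3 rises to a double bond. N4-C1 rises to a double bond. C3-N4 drops to a single bond. Nothing forms between atoms that were apart. The reactant has a four-membered ring, and the furan ring sits on C1. The ring opens at C6-C1, so the product is an open chain with the furan ring still on C1. The step drawn here, read from left to right, is a four-electron ring opening of a 1-azetine.

Three things are open. How high is the saddle point? How far does that number differ from level to level? And where do the two sides stand relative to each other? I need an energy now. The level is B3LYP-D3(BJ)/def2-SVP in the gas phase and the energies are given in electronic energy, unless something else is named; a barrier is counted from the reactant at its lowest located minimum. The saddle point and the minima on both sides were optimised at B3LYP-D3(BJ)/def2-SVP. Every other level is a single point on those geometries.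

I take the geometry's own level. The calculation gives a barrier in electronic energy above the reactant at its lowest located minimum at B3LYP-D3(BJ)/def2-SVP in the gas phase that comes to 34.3 kcal/mol. Now I swap the basis set and keep everything else, which brings me to B3LYP-D3(BJ)/6-31G(d). Here I get a barrier in electronic energy above the reactant at its lowest located minimum at B3LYP-D3(BJ)/6-31G(d)//B3LYP-D3(BJ)/def2-SVP in the gas phase that comes to 34.6 kcal/mol. Then I swap functional and basis set in one move, which brings me to ωB97X-D/def2-TZVP. On those same geometries I now have a barrier in electronic energy above the reactant at its lowest located minimum at ωB97X-D/def2-TZVP//B3LYP-D3(BJ)/def2-SVP in the gas phase that comes to 39.6 kcal/mol.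

Now the two ends of the step, the ring `C1=N[C@@H](c2ccoc2)C1` and the chain `C=C/N=C\c1ccoc1`. I keep the same order of levels. I begin with a -10.6 kcal/mol reaction energy in electronic energy between the separate, relaxed molecules of the two sides at B3LYP-D3(BJ)/def2-SVP in the gas phase. With the basis set swapped, I have a -9.7 kcal/mol reaction energy in electronic energy between the separate, relaxed molecules of the two sides at B3LYP-D3(BJ)/6-31G(d)//B3LYP-D3(BJ)/def2-SVP in the gas phase. The third name brings a -5.1 kcal/mol reaction energy in electronic energy between the separate, relaxed molecules of the two sides at ωB97X-D/def2-TZVP//B3LYP-D3(BJ)/def2-SVP in the gas phase.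

One question remains. How far does each single point stand from the geometry's own level? I commit to the same order again and take the basis set swap alone. Going from B3LYP-D3(BJ)/def2-SVP to B3LYP-D3(BJ)/6-31G(d)//B3LYP-D3(BJ)/def2-SVP, in electronic energy in the gas phase, moves the barrier, counted from the reactant at its lowest located minimum, by 0.4 kcal/mol, which counts as about the same. I turn to the third name. Going from B3LYP-D3(BJ)/def2-SVP to ωB97X-D/def2-TZVP//B3LYP-D3(BJ)/def2-SVP, in electronic energy in the gas phase, raises the barrier, counted from the reactant at its lowest located minimum, by 5.3 kcal/mol.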